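Ring first: in `Br[C:1]#[N+:4][O-:3].C[C:7](C(F)(F)F)=[CH2:5]>>C[C@@:7]1(C(F)(F)F)[O:3][N:4]=[C:1](Br)[CH2:5]1` the reacting atoms at the saddle point form a ring of five atoms, C1, N4, O3, C7 and C5.

The step drawn here, read from left to right, is a 1,3-dipolar cycloaddition of a nitrile oxide to an alkene.

Reading the left side: `[O-:3][N+:4]#[C:1]Br` has bromine on C1, a triple bond from C1 to N4, and O3 on N4, with the formal plus charge on N4 and the formal minus charge on O3. In `[CH2:5]=[C:7](C)C(F)(F)F`, C5 is the methylene end of the double bond, and C7 carries a methyl group and a trifluoromethyl group. Two bonds form, C1-C5 and O3-C7. C5-C7 drops to a single bond, and C1-N4 is drawn double on the product side. Bromine stays on C1 in `C[C@]1(C(F)(F)F)CC(Br)=NO1`.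

The saddle point and the minima on both sides were optimised at B3LYP-D3(BJ)/def2-SVP, and every other level here is a single point on those structures. Questions for later me: how high is the barrier at each level, what is the reaction energy at each level, and how far does each barrier lie from that of the optimisation level?

For the energies, here the level is B3LYP-D3(BJ)/def2-SVP in the gas phase, energies are told in electronic energy and a barrier is measured from the separated molecules, save where something else is named. The optimisation level itself comes to a barrier of 5.1 kcal/mol in electronic energy above the separated molecules at B3LYP-D3(BJ)/def2-SVP in the gas phase. Keeping its basis set, the first single point gives a barrier of 11.5 kcal/mol in electronic energy above the separated molecules at B3LYP/def2-SVP//B3LYP-D3(BJ)/def2-SVP in the gas phase. The second level on that basis set yields a barrier of 9.5 kcal/mol in electronic energy above the separated molecules at ωB97X-D/def2-SVP//B3LYP-D3(BJ)/def2-SVP in the gas phase. A second basis set enters with a barrier of 8.2 kcal/mol in electronic energy above the separated molecules at M06-2X/6-31G(d)//B3LYP-D3(BJ)/def2-SVP in the gas phase. A third basis set brings a barrier of 10.0 kcal/mol in electronic energy above the separated molecules at ωB97M-V/def2-TZVP//B3LYP-D3(BJ)/def2-SVP in the gas phase.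

Now the reaction energies, levels in the same order. The optimisation level has a reaction energy of -51.7 kcal/mol in electronic energy between the separate, relaxed molecules of the two sides at B3LYP-D3(BJ)/def2-SVP in the gas phase. The first single point has a reaction energy of -45.4 kcal/mol in electronic energy between the separate, relaxed molecules of the two sides at B3LYP/def2-SVP//B3LYP-D3(BJ)/def2-SVP in the gas phase. Its neighbour on the same basis set has a reaction energy of -57.5 kcal/mol in electronic energy between the separate, relaxed molecules of the two sides at ωB97X-D/def2-SVP//B3LYP-D3(BJ)/def2-SVP in the gas phase. With the second basis set the calculation arrives at a reaction energy of -64.1 kcal/mol in electronic energy between the separate, relaxed molecules of the two sides at M06-2X/6-31G(d)//B3LYP-D3(BJ)/def2-SVP in the gas phase. With the third it arrives at a reaction energy of -59.0 kcal/mol in electronic energy between the separate, relaxed molecules of the two sides at ωB97M-V/def2-TZVP//B3LYP-D3(BJ)/def2-SVP in the gas phase.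

Back to the barrier, each level now set against the optimisation level. Take the first single point: in electronic energy in the gas phase, the change from B3LYP-D3(BJ)/def2-SVP to B3LYP/def2-SVP//B3LYP-D3(BJ)/def2-SVP raises the barrier, counted from the separated molecules, by 6.4 kcal/mol. Next in line on that basis set, in electronic energy in the gas phase, the change from B3LYP-D3(BJ)/def2-SVP to ωB97X-D/def2-SVP//B3LYP-D3(BJ)/def2-SVP raises the barrier, counted from the separated molecules, by 4.4 kcal/mol. For the second basis set, in electronic energy in the gas phase, the change from B3LYP-D3(BJ)/def2-SVP to M06-2X/6-31G(d)//B3LYP-D3(BJ)/def2-SVP raises the barrier, counted from the separated molecules, by 3.1 kcal/mol. And for the third, in electronic energy in the gas phase, the change from B3LYP-D3(BJ)/def2-SVP to ωB97M-V/def2-TZVP//B3LYP-D3(BJ)/def2-SVP raises the barrier, counted from the separated molecules, by 4.9 kcal/mol.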